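`Fc1ccc([C:9]#[N+:8][O-:2])cc1.C[C:4]#[C:3]C=O`

Which bonds have to be made and which broken, among the labelled atoms C9, N8, O2, C4 and C3, in `Fc1ccc([C:9]#[N+:8][O-:2])cc1.C[C:4]#[C:3]C=O>>C[c:4]1[c:9](-c2ccc(F)cc2)[n:8][o:2][c:3]1C=O`?

The step drawn here, read from left to right, is a 1,3-dipolar cycloaddition of a nitrile oxide to an alkyne.

C9-C4 and O2-C3 are the two new bonds on the product side. Neither exists on the left, and no pair of atoms bonded on the left is parted on the right.

What are the two molecules on the left? The nitrile oxide `[O-:2][N+:8]#[C:9]c1ccc(F)cc1` has C9 triple-bonded to N8, and N8 singly bonded to O2. N8 bears a formal positive charge and O2 a formal negative charge. C9 also carries a phenyl ring with a fluorine atom para to it. The alkyne `C[C:4]#[C:3]C=O` has its triple bond between C4 and C3, with a methyl group on C4 and a formyl group on C3.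

What stands on the right? The product `C[c:4]1[c:9](-c2ccc(F)cc2)[n:8][o:2][c:3]1C=O` is a single neutral molecule, an isoxazole, with a ring of five atoms running C4, C9, N8, O2, C3 and back to C4. The drawn triple bonds C9-N8 and C4-C3 are ring bonds here.

Which end of the alkyne is joined to which end of the nitrile oxide? The methyl-bearing carbon is bonded to the carbon with the aryl ring, and the formyl-bearing carbon is bonded to oxygen. N8 and O2 carry no substituent in the ring.

By reaction energy is meant the difference between the separate, relaxed molecules of the two sides; both levels are run on one set of geometries, from B3LYP-D3(BJ)/def2-SVP; electronic energies in the gas phase are used throughout. At B3LYP-D3(BJ)/def2-SVP this step's reaction energy is -80.8 kcal/mol; at B3LYP-D3(BJ)/def2-TZVP it is -73.9 kcal/mol; that is a shift of +6.9 kcal/mol. Among the 231 steps counted for this class, the same change of level shifts the reaction energy by +6.5 kcal/mol in the median, by +5.4 kcal/mol to +7.7 kcal/mol in eight of ten; this step, one of those counted, lies inside that span. With a further step of this class in hand, add 6.5 kcal/mol to the value at B3LYP-D3(BJ)/def2-SVP, and the result estimates that step's reaction energy at B3LYP-D3(BJ)/def2-TZVP; 1.2 kcal/mol is the margin (how far that span reaches from its median); the margin tells how well the one level can stand in for the other in this class, not how accurate either is. On this step: -80.8 kcal/mol plus 6.5 kcal/mol gives -74.3 kcal/mol, where B3LYP-D3(BJ)/def2-TZVP gives -73.9 kcal/mol, a gap of 0.4 kcal/mol, inside the margin.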